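Where, on the way from two open molecules to a ring, does the saddle point of this step stand? Let us put the reaction on the board: `O=[N+]([O-])c1cccc([N:6]=[N+:2]=[N-:9])c1.CS(=O)(=O)[C:8]#[N:5]>>CS(=O)(=O)[c:8]1[n:6](-c2cccc([N+](=O)[O-])c2)[n:2][n:9][n:5]1`. The step drawn here, read from left to right, is a 1,3-dipolar cycloaddition of an organic azide to a nitrile. Partner A is `[N-:9]=[N+:2]=[N:6]c1cccc([N+](=O)[O-])c1`, which bears N2, N6 and N9, and partner B is `CS(=O)(=O)[C:8]#[N:5]`, which bears N5 and C8.

We begin by reading the drawing. In partner A the three nitrogens form a chain, with N2 in the middle and N9 at the free end, and N6 carries a benzene ring with a nitro group in the meta position. In partner B, C8 carries the methylsulfonyl group and is joined to N5. Two bonds form: N6-C8 and N9-N5. The product carries a five-membered ring of four nitrogens and one carbon. In that ring N6 and C8 are neighbours, and they keep the aryl ring and the methylsulfonyl group.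

Two questions go up on the board. How long are the new bonds at the saddle point? And which partner gives electrons to the other?

Let us take the saddle point, which has a single imaginary frequency of 405i cm-1. The optimised structure shows lengths of 1.88 Å for N6-C8 and 2.19 Å for N9-N5 at the transition state. We set these beside the finished ring, with N6-C8 measuring 1.36 Å at the product end of the path and N9-N5 measuring 1.35 Å.

For the next question we need a common yardstick. By bond order is meant the Wiberg bond order in the IAO basis, by charge the IAO charge, at B3LYP-D3(BJ)/def2-SVP. Now, how far has each new bond come? N6-C8 has covered 35% of the way to its product bond order at the transition state, and N9-N5 has covered 23% of the way to its product bond order. On average the two forming bonds stand at 29% of their change in bond order. The old bonds of the chain and of the cyano group stand in this structure with a bond order of 2.20 for N2-N9 and a bond order of 2.47 for C8-N5. Where does that place the saddle point? The transition state is early, and the path has a single stage.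

Back to the electrons. Partner A has given up 0.16 e of charge at the transition state, and partner B has taken up 0.16 e of charge at the transition state. The frontier orbitals speak to the same question: the gap from the HOMO of partner A to the LUMO of partner B at B3LYP-D3(BJ)/def2-SVP, 5.7 eV, is smaller than the gap from the HOMO of partner B to the LUMO of partner A at B3LYP-D3(BJ)/def2-SVP, 6.5 eV.

Now we come to the height of the climb. The level is ωB97M-V/def2-TZVP//B3LYP-D3(BJ)/def2-SVP in the gas phase and the energies are given in electronic energy, unless something else is named; a barrier is counted from the complex of the two partners. For this step the calculation gives a barrier in electronic energy above the complex of the two partners at ωB97M-V/def2-TZVP//B3LYP-D3(BJ)/def2-SVP in the gas phase that comes to 22.9 kcal/mol. What does it cost to bend each partner into shape? The electronic distortion energy of partner B at B3LYP-D3(BJ)/def2-SVP in the gas phase, 8.4 kcal/mol, is smaller than that of partner A, 20.6 kcal/mol. Against that cost stands an electronic interaction energy of -19.4 kcal/mol between the two distorted partners at the transition state at B3LYP-D3(BJ)/def2-SVP in the gas phase.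

And where does the step end? The ring closes the path with a reaction energy of -31.0 kcal/mol in electronic energy between the minima at the two ends of the path at ωB97M-V/def2-TZVP//B3LYP-D3(BJ)/def2-SVP in the gas phase.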